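On seeing the structures, the forecaster thought of a strong alkane carbon-hydrogen bond that would be reluctant to break. The reaction as drawn is `C[CH3:1].O=[N+]([O-])[C:4](O)=[O:3]>>C[CH2:1][C:4](O)([N+](=O)[O-])[OH:3]`. Reading the labels, C1-C4 forms, H1-O3 forms, C1-H1 breaks, and the double bond C4-O3 drops to a single bond. The carbon C4 carries a nitro group and a hydroxyl group on both sides of the arrow, and the product `CCC(O)(O)[N+](=O)[O-]` holds two hydroxyl groups on that carbon.

What would the barrier be? The forecaster reasoned that a small ring of reacting atoms would force the hydrogen along a bent path between carbon and oxygen. It reasoned that the alkane bond would offer no polarity to help. The forecaster argued that the nitro group on C4 should make that carbon electrophilic and should take something off the barrier. In the forecaster's view the hydroxyl group would partly undo that help. The forecaster expected only a small driving force from the product. From these thoughts it guessed a barrier of the kind it expected for additions of an alkane across a carbonyl group, set somewhat down for the nitro group.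

Where would the hydrogen stand? The forecaster pictured it roughly midway between its two partners. It reasoned that the bond to oxygen should already be fairly short because a strong bond of that kind would form readily. The forecaster thought that the bond to carbon should be stretched well beyond its usual length. On the look of the saddle point as a whole, the forecaster expected a central transition state.

Now the calculation, beginning with names: partner A is `C[CH3:1]`, which bears C1 and H1, and partner B is `[O:3]=[C:4](O)[N+](=O)[O-]`, which bears O3 and C4. The reacting atoms C1, H1, O3 and C4 form a ring of four atoms at the transition state, and the path runs in one stage.

How long is the breaking bond? The optimised path starts with C1-H1 measuring 1.10 Å at the reactant end of the path, and the saddle point has C1-H1 measuring 1.36 Å at the transition state. The forecast of 1.45 Å for C1-H1 was 0.09 Å too long, which counts as a hit.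

How close has the hydrogen come to oxygen? The same structure shows H1-O3 measuring 1.34 Å, against H1-O3 measuring 0.97 Å at the product end of the path. On this distance, the blind forecast of 1.25 Å for H1-O3 at the transition state was 0.09 Å too short, which counts as a hit.

What of the carbon-carbon contact? It appears as C1-C4 measuring 1.97 Å, and the path ends with C1-C4 measuring 1.52 Å at the product end of the path.

What moves in the imaginary mode? The saddle point has a single imaginary frequency of 1993i cm-1. Within that motion, of the stretching of the three forming and breaking bonds in the imaginary mode, C1-H1 makes up 57%, and of the stretching of the three forming and breaking bonds in the imaginary mode, H1-O3 makes up 42%.

How far have the bonds come? A word on the measure is needed here: the bond orders are of Wiberg's kind, in the IAO basis and the charges are IAO charges, at B3LYP-D3(BJ)/def2-SVP. By that measure C1-H1 stands at 67% of its change in bond order at the transition state, C1-C4 stands at 45% of its change in bond order, and H1-O3 stands at 30% of its change in bond order. Over all of them, on average the three forming and breaking bonds stand at 47% of their change in bond order. As to the place of the saddle point on the path, the blind forecast that the transition state would be central holds: the saddle point is central.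

Where does the charge go? The hydrogen carries a charge of 0.12 e on H1 at the reactant end of the path and a charge of 0.37 e on H1 at the transition state. The oxygen carries a charge of -0.35 e on O3 at the reactant end of the path and a charge of -0.55 e on O3 at the transition state. Between the molecules, partner A has given up 0.32 e of charge at the transition state.

How high is the climb? For the energies, the level is ωB97M-V/def2-TZVP//B3LYP-D3(BJ)/def2-SVP in the gas phase and the energies are given in electronic energy, unless something else is named; a barrier is counted from the separated molecules. At the level of the geometry the climb can be taken apart: the 36.9 kcal/mol of electronic energy to distort partner A, the 22.1 kcal/mol of electronic energy to distort partner B and the electronic interaction energy of 13.8 kcal/mol between them add up to the barrier of 72.8 kcal/mol in electronic energy above the separated molecules at B3LYP-D3(BJ)/def2-SVP in the gas phase. Between the two costs of bending, the electronic distortion energy of partner B at B3LYP-D3(BJ)/def2-SVP in the gas phase, 22.1 kcal/mol, is smaller than that of partner A, 36.9 kcal/mol. The calculation then gives a barrier of 73.8 kcal/mol in electronic energy above the separated molecules at ωB97M-V/def2-TZVP//B3LYP-D3(BJ)/def2-SVP in the gas phase. The blind forecast of 62.0 kcal/mol for the barrier in electronic energy above the separated molecules at ωB97M-V/def2-TZVP//B3LYP-D3(BJ)/def2-SVP in the gas phase was 11.8 kcal/mol too low.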